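`O=[C:4](O)[N:9]=[N+:7]=[CH-:8]`

Two bonds have to be made and one has to go: C8-C4 forms, C8-N9 forms, and C4-N9 breaks. The whole change is written as `O=[C:4](O)[N:9]=[N+:7]=[CH-:8]>>O=[C:4](O)[CH:8]1[N:9]=[N:7]1`.

What do the drawn structures say? In the reactant `O=[C:4](O)[N:9]=[N+:7]=[CH-:8]` the atoms C8, N7 and N9 stand in an open chain, with a formal negative charge on C8 and a formal positive charge on N7, and the carboxylic acid carbon C4 hangs on N9. In the product `O=[C:4](O)[CH:8]1[N:9]=[N:7]1` the same three atoms are closed into a ring of three, both formal charges are gone, and C4 is now attached to C8. So the acid group has to travel from one end of the chain to the other while the chain closes on itself.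

Three questions are open. Where on the path does the transition state lie? How high is it? Do the three bonds change in one go, or is there an order among them?

Some conventions are needed to follow the path. For the energies, the level is B3LYP-D3(BJ)/def2-SVP in the gas phase and the energies are given in electronic energy, unless something else is named; a barrier is counted from the minimum at the reactant end of the path. For the bonds, the bond orders are of Wiberg's kind, in the IAO basis.

What is there to look at in the middle of the stretch? The distance from C8 to the acid carbon, the distance from C8 to N9 across the chain, and the bond that still holds C4. The calculation finds that at 50% of the stretch of the path in which the bonds change the electronic energy at B3LYP-D3(BJ)/def2-SVP in the gas phase is 62.3 kcal/mol above the minimum at the reactant end of the path, with C8-C4 at 2.39 Å (bond order 0.04), C8-N9 at 2.17 Å (0.28), C4-N9 at 1.48 Å (0.97).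

Where is the top of the path? In the computed profile the transition state lies at 65% of the stretch of the path in which the bonds change. The reacting atoms form a ring of three atoms there. The atoms to watch are again C8, C4 and N9: at 65% of the stretch of the path in which the bonds change the electronic energy at B3LYP-D3(BJ)/def2-SVP in the gas phase is 79.3 kcal/mol above the minimum at the reactant end of the path, with C8-C4 at 1.98 Å (bond order 0.34), C8-N9 at 1.89 Å (0.52), C4-N9 at 1.60 Å (0.72).

How high is that as a barrier? The path's own top corresponds to a 79.3 kcal/mol barrier in electronic energy above the minimum at the reactant end of the path at B3LYP-D3(BJ)/def2-SVP in the gas phase. A single-point energy on the same geometries yields a 70.3 kcal/mol barrier in electronic energy above the minimum at the reactant end of the path at ωB97M-V/def2-TZVP//B3LYP-D3(BJ)/def2-SVP in the gas phase.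

How does the position of this saddle point look when it is counted in bond changes? Judged by how far the bond changes have come, the transition state is early.

Is there an order among the bonds? For the transfer of the acid group, along the path C8-C4 and C4-N9 change together. Their midpoints are marked on the path: C8-C4 is half changed at 68% of the stretch of the path in which the bonds change, and C4-N9 is half changed at 69% of that stretch. For the ring closure, C8-N9 is half changed at 86% of that stretch. As for the sequence, along the path C8-C4 changes before C8-N9. On the overall shape, along the path the bonds change in one stage.

What remains to be seen is the far end of the stretch, where the ring of C8, N7 and N9 and the new attachment of C4 can be inspected: at 100% of the stretch of the path in which the bonds change the electronic energy at B3LYP-D3(BJ)/def2-SVP in the gas phase is 21.7 kcal/mol above the minimum at the reactant end of the path, with C8-C4 at 1.50 Å (bond order 0.97), C8-N9 at 1.57 Å (0.87), C4-N9 at 2.27 Å (0.03).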